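A: How far along its path does the saddle point lie in this step, and where does that stand among steps of its class: `COC(=O)C[C:4]1=[C:8](C)[N:9](C)[C:3](=[O:5])[C:6]1=O>>COC(=O)C[C:4](/[C:8](C)=[N:9]/C)=[C:6]=O.[C-:3]#[O+:5]`?

B: Start with the bonds: N9-C3 breaks and C3-C6 breaks. As drawn, from left to right, this step is a loss of carbon monoxide from a pyrrole-2,3-dione to an imidoylketene.

Now let us go through it slowly, atom by atom. The reactant is a five-membered ring of one nitrogen and four carbons, and it carries two carbonyl groups on neighbouring ring atoms. Walking round the ring, you meet C4, C8, N9, C3, C6 and then C4 again. C4 and C8 share the ring's double bond. C3 is the carbonyl carbon bonded to N9, and O5 is its oxygen. C6 is the other carbonyl carbon, bonded to C3 and to C4; its oxygen carries no label and stays on C6 in the product.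

What sits at these atoms? C4 bears a methylene group, and that methylene carries a methyl ester. C8 bears a methyl group, and N9 bears a methyl group as well. C3 and C6 carry nothing beyond their ring bonds and their oxygens.

Now cut N9-C3 and C3-C6. C3 leaves with O5 as carbon monoxide, drawn with a formal minus charge on C3 and a formal plus charge on O5. C3-O5 goes from the double bond of the carbonyl group to the triple bond of that small molecule. The four atoms left from the ring, N9, C8, C4 and C6, now form an open chain, and the bonds along it change their order. N9-C8 rises to a double bond, and N9 becomes an imine nitrogen that still holds its methyl group. C4-C8 drops to a single bond. C6-C4 rises to a double bond, and with the oxygen on C6 this completes the ketene unit. Counted up, two bonds break, four change their order, and none forms between atoms that were apart in the reactant. One molecule goes in and two come out. The methyl group on C8 and the methylene with its ester on C4 stay where they were.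

A bond's progress is the share made of its change in Wiberg bond order from end to end of the path; the energies, electronic, in the gas phase, at B3LYP-D3(BJ)/def2-SVP, count from the minimum at the reactant end of the path. This step's barrier is 51.2 kcal/mol and its reaction energy +43.0 kcal/mol. The saddle point in numbers: N9-C3 2.13 Å (bond order 0.29) and C3-C6 2.39 Å (bond order 0.18). The 182 steps of its class, computed alike, have a median of 74% for how far the two breaking bonds have come at the saddle point, and eight of ten lie between 71% and 77%; here it is 78% on the mean: this step lies at the upper edge of that span, within a point of its end. Of these steps the half with a reaction energy of +37.8 kcal/mol or under has its saddle points at a median of 73%, the other half at 75%: in this class the bonds have come less far at the saddle points of the less uphill steps; this step is of the more uphill half. Over 154 classes computed alike the classes' saddle points lie at a median of 26% in the most downhill third of the classes, by their median reaction energies (-108.0 kcal/mol to -35.0 kcal/mol), of 39% in the middle third and of 51% in the third at the uphill end (-10.0 kcal/mol to +38.3 kcal/mol); this step's class, at +37.8 kcal/mol, stands in the last third; for related steps textbooks know this direction, the more downhill the earlier the saddle point, as the Hammond postulate. On a next step of this step's class allow for 3 points to either side of the class's median: eight of ten or more of its steps lie within that; less far the less uphill that next step is. On the same geometries the more reliable ωB97M-V/def2-TZVP gives this step a reaction energy of +34.5 kcal/mol. At ωB97M-V/def2-TZVP the median reaction energy for this step's class would be about +29 kcal/mol in place of +37.8 kcal/mol.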